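I start with the bonds to make and break, and I read them off the drawing: `CC(C)(C)[C:6](=[O:8])[N-:2][N+:5]#[C:1]C(F)F>>CC(C)(C)[c:6]1[o:8][c:1](C(F)F)[n:5][n:2]1`. C1-O8 forms. No bond breaks. C6-O8 drops to a single bond and N2-C6 rises to a double bond. C1-N5 is drawn triple in the reactant and stands as a ring bond in the product. As drawn, from left to right, this step is a ring closure of an N-acyl nitrile imine to a 1,3,4-oxadiazole.

Now I walk the chain. O8 is bonded to C6, C6 to N2, N2 to N5, N5 to C1. So O8 and C1 are the two ends of a five-atom chain, and joining them closes a ring. The product holds a five-membered ring. C6 carries the tert-butyl group on both sides, C1 the difluoromethyl group. N2 bears the formal negative charge and N5 the formal positive one. The product is drawn with no formal charges.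

That much I can read. The height of the saddle point between these two structures I have to ask for. How high is it? And which number do I call the barrier? One saddle point can be quoted as several different numbers, all correct. I settle the convention now. Unless something else is named, barriers are counted from the reactant at its lowest located minimum and given in electronic energy, in the gas phase, at ωB97M-V/def2-TZVP//B3LYP-D3(BJ)/def2-SVP. Here the climb comes out as a barrier of 5.4 kcal/mol at ωB97M-V/def2-TZVP//B3LYP-D3(BJ)/def2-SVP in the gas phase, in electronic energy, above the reactant at its lowest located minimum.

Does that number stay put when the level changes? I hold the geometries and swap the energy method alone. On the geometries optimised at B3LYP-D3(BJ)/def2-SVP, the saddle point's and those of the minima on both sides, the barrier in electronic energy above the reactant at its lowest located minimum in the gas phase comes to 7.7 kcal/mol at B3LYP-D3(BJ)/def2-SVP, 7.5 kcal/mol at M06-2X/6-31G(d), 8.6 kcal/mol at M06-2X/def2-TZVP and 5.4 kcal/mol at ωB97M-V/def2-TZVP. I now take two of these against the geometries' own level, one at a time. Going from B3LYP-D3(BJ)/def2-SVP to M06-2X/6-31G(d)//B3LYP-D3(BJ)/def2-SVP, in electronic energy in the gas phase, moves the barrier, counted from the reactant at its lowest located minimum, by 0.2 kcal/mol: the two values count as about the same. Going from B3LYP-D3(BJ)/def2-SVP to M06-2X/def2-TZVP//B3LYP-D3(BJ)/def2-SVP, in electronic energy in the gas phase, moves the barrier, counted from the reactant at its lowest located minimum, by 0.9 kcal/mol: the two values count as about the same.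

Last, the medium. There are two solvents, each in two models. I begin with the one solvent. Going from the gas phase to a conductor-like polarizable continuum model of acetonitrile at B3LYP-D3(BJ)/def2-SVP, in electronic energy, moves the barrier, counted from the reactant at its lowest located minimum, by 0.9 kcal/mol: the two values count as about the same. Going from the gas phase to the SMD (solvation model based on density) continuum model of acetonitrile at B3LYP-D3(BJ)/def2-SVP, in electronic energy, raises the barrier, counted from the reactant at its lowest located minimum, by 1.1 kcal/mol. Now the other solvent, with the same two models. Going from the gas phase to a conductor-like polarizable continuum model of toluene at B3LYP-D3(BJ)/def2-SVP, in electronic energy, moves the barrier, counted from the reactant at its lowest located minimum, by 0.5 kcal/mol: the two values count as about the same. Going from the gas phase to the SMD (solvation model based on density) continuum model of toluene at B3LYP-D3(BJ)/def2-SVP, in electronic energy, raises the barrier, counted from the reactant at its lowest located minimum, by 1.1 kcal/mol.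

Where does the step lead? I close with the energy between its two ends. The step has a reaction energy of -34.2 kcal/mol at B3LYP-D3(BJ)/def2-SVP in the gas phase, in electronic energy, between the minima at the two ends of the path. It shows a reaction energy of -45.0 kcal/mol at ωB97M-V/def2-TZVP//B3LYP-D3(BJ)/def2-SVP in the gas phase, in electronic energy, between the minima at the two ends of the path.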